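Here is the problem as it is set: `C[CH2:1][C:3](C)(C)[CH:4](N)[C:6](=O)O>>C[C:3](C)=[CH:4]N.C[CH2:1][C:6](=O)O`. How high is the barrier of this step, and where on the path does its transition state stand? For the convention, the level is B3LYP-D3(BJ)/def2-SVP in the gas phase and the energies are given in electronic energy, unless something else is named; a barrier is counted from the minimum at the reactant end of the path.

Start with the drawing. In `C[CH2:1][C:3](C)(C)[CH:4](N)[C:6](=O)O` the ethyl group hangs on the quaternary carbon C3 through C1, and the neighbour C4 carries the amino group and the carboxyl carbon C6. On the product side you find `C[C:3](C)=[CH:4]N` and `C[CH2:1][C:6](=O)O`. C3-C1 breaks, C4-C6 breaks, C1-C6 forms, and C3-C4 rises to a double bond. The reacting atoms C1, C3, C4 and C6 close a ring of four atoms at the transition state.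

What would you say without a computer? The forecaster reasoned that two strong carbon-carbon bonds would have to be largely broken before the new ones are made, and it reasoned that such a four-centre exchange should be very costly. It thought that the methyl groups on C3, the amino group on C4 and the carboxyl carbon should help only somewhat. For the geometry the forecaster expected the forming bond to trail the breaking one, so that C1-C6 would still be long and C4-C6 would be clearly stretched.

Now the energy. The calculation finds a barrier of 97.9 kcal/mol in electronic energy above the minimum at the reactant end of the path at B3LYP-D3(BJ)/def2-SVP in the gas phase. The blind forecast of 75.0 kcal/mol for the barrier in electronic energy above the minimum at the reactant end of the path at B3LYP-D3(BJ)/def2-SVP in the gas phase came out 22.9 kcal/mol too low.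

What does the saddle point look like? The optimised structure has lengths of 1.85 Å for C1-C6 and 2.41 Å for C3-C1 and 1.56 Å for C4-C6 at the transition state. On the new bond, the forecast of 2.25 Å for C1-C6 came out 0.40 Å too long. For the carboxyl link to C4: the forecast of 2.10 Å for C4-C6 came out 0.54 Å too long.

How far has each bond gone? A word on terms: bond orders are Wiberg bond orders in the IAO basis and charges are IAO charges. In these terms C3-C1 stands at 77% of its change in bond order at the transition state, and C1-C6 stands at 63% of its change in bond order. Then the third bond: C4-C6 stands at 10% of its change in bond order. As for the sequence, along the path C4-C6 lags behind C3-C1. On average the three forming and breaking bonds stand at 50% of their change in bond order at the transition state.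

In short: a barrier of 97.9 kcal/mol in electronic energy above the minimum at the reactant end of the path at B3LYP-D3(BJ)/def2-SVP in the gas phase; a central transition state.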